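`Fc1ccc([C:6]#[N+:1][O-:8])cc1.C[C:7](C)=[CH2:4]>>C[C:7]1(C)[O:8][N:1]=[C:6](c2ccc(F)cc2)[CH2:4]1`

`Fc1ccc([C:6]#[N+:1][O-:8])cc1.C[C:7](Cl)=[CH2:4]>>C[C@:7]1(Cl)[O:8][N:1]=[C:6](c2ccc(F)cc2)[CH2:4]1`

Read from left to right, both reactions drawn here are of one class: each is a 1,3-dipolar cycloaddition of a nitrile oxide to an alkene.

Both reactions use the same nitrile oxide: a para-fluorophenyl ring on C6, C6 triple-bonded to N1, and N1 single-bonded to O8, drawn with a plus charge on N1 and a minus charge on O8. Both alkenes also have the same bare methylene end, C4, double-bonded to C7. In the methyl member the alkene is isobutene, with two methyl groups on C7. In the chloro member a chlorine stands in place of one of those methyl groups, leaving C7 with one methyl and one chlorine. That is the one change, and it sits directly on C7, an atom that gains a bond in the reaction. In both members two new bonds form: C6-C4 joins the nitrile oxide carbon to the methylene end, and O8-C7 joins the oxygen to the substituted alkene carbon. Nothing breaks outright: C4-C7 drops to a single bond, and C6-N1 is drawn as a double bond in the products. Each product is a neutral five-membered ring of O8, N1, C6, C4 and C7, with the aryl ring still on C6 and the groups of C7 still in place. The chloro product is drawn as one stereoisomer at C7.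

Every barrier below is computed at B3LYP-D3(BJ)/def2-SVP in the gas phase; no structure is optimised anew for the other kind of energy: geometries and harmonic frequencies are those of B3LYP-D3(BJ)/def2-SVP; at 1.0 kcal/mol or less a gap counts as too close to call; both members' barriers are counted from the separated molecules; the free energies are for 298.15 K, each molecule taken as an ideal gas at 1 atm; at the saddle point the two molecules move as one: of two molecules' translation and rotation only one molecule's is left, and the free energy counts that loss where the electronic energy does not.

The barriers in electronic energy are 8.2 kcal/mol for the methyl member and 10.0 kcal/mol for the chloro member; between the two lies a gap of 1.8 kcal/mol, the methyl member being the lower.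

For the methyl member the barrier in free energy is 20.4 kcal/mol, for the chloro member it is 22.5 kcal/mol; between the two lies a gap of 2.1 kcal/mol, the methyl member being the lower.

Going from electronic energy to free energy, the barrier of the methyl member moves by +12.2 kcal/mol, that of the chloro member by +12.5 kcal/mol; with its sign, as the chloro member's barrier less the methyl member's, the gap reads +1.8 kcal/mol and then +2.1 kcal/mol: a move of 0.3 kcal/mol.

Taking the counted pairs of the class together, 781 pairs of 884 reactions, barriers move by 13.0 kcal/mol in the median, gaps by 0.4 kcal/mol, each taken without its sign; in eight of ten pairs the gap moves by 0.8 kcal/mol at most; counted over the 445 pairs whose gap is called in electronic energy: the same order in free energy in 367, the other order in none, too close to call in 78; this pair is one of those counted.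

If a further pair of this class is in question, the estimate of the gap in free energy is the gap in electronic energy, to within 0.8 kcal/mol in eight cases of ten; the barriers themselves move at least twice as far: 13.0 kcal/mol in the median against 0.4 kcal/mol; what is counted is how the change of the kind of energy carries through a pair, not the error of the harmonic treatment.

The gap of this pair moves by 0.3 kcal/mol, which lies within the 0.8 kcal/mol of eight in ten; and the order stands: the lower barrier is the methyl member's in electronic energy and in free energy.

How often such an estimate holds was counted on some computed cases of the class; for further cases it may hold less often.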